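The two reactants are `[H]/N=C(\C)N` and `CN(C)O`. In the labelled drawings, `[H]/N=[C:8](/N)[CH3:5]` and `C[N:7](C)[OH:3]`, the carbon C8 carries three groups: an imine nitrogen by a double bond, an amino group, and the methyl carbon C5. The nitrogen N7 carries two methyl groups and the hydroxyl oxygen O3, which bears H3. On the product side stand `[H]/N=[C:8](/N)[N+:7](C)(C)[O-:3]` and methane, `[CH4:5]`. Comparing the drawings, N7-C8 forms and H3-C5 forms, while C5-C8 breaks and O3-H3 breaks. In the product N7 has four substituents and a formal positive charge, and O3 a formal negative charge. The reacting atoms C8, N7, O3, H3 and C5 form a ring of five atoms at the transition state.

The forecaster reasoned that a methyl group is a very poor leaving group, and that it would become able to leave only as it takes up a proton. It thought that the charge-separated product would lie above the reactants and that nothing in the medium would stabilise the charges. The forecaster argued that the two nitrogen substituents on C8 could support positive character there, and it expected a very high barrier all the same. The forecaster pictured the methyl group at the saddle point as substantially detached and carbanion-like, so the breaking bond to C8 should be strongly stretched. It reasoned that carbon would accept a proton reluctantly until it carries real negative charge, so the new bond to H3 should be only partly made. The forecaster concluded that the cleavage at C5 would be further along than the bond to hydrogen.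

The saddle point and the energies are the RGD1 data set's: electronic energies at B3LYP-D3/TZVP in the gas phase, each side as the set optimised it, each molecule on its own. The set assigned the saddle point to this reaction with a trained classifier and reports no path followed from it at a DFT level. Bond orders (Wiberg, IAO basis) and IAO charges are ours, at B3LYP-D3(BJ)/def2-SVP on the set's geometries.

The optimised saddle point shows 1.72 Å for N7-C8 and 1.57 Å for H3-C5 and 2.23 Å for C5-C8 and 1.09 Å for O3-H3 at the transition state. For the breaking bond to the methyl carbon, the forecast of 2.15 Å for C5-C8 was 0.08 Å too short, which counts as a hit. The forecast of 1.45 Å for H3-C5 was 0.12 Å too short, which counts as a hit. The bond orders tell how much of each bond is present in this one picture: the bond order of O3-H3 at the transition state, 0.57, is larger than that of C5-C8, 0.36, and the bond order of H3-C5 at the transition state, 0.29, is smaller than that of N7-C8, 0.61. Now the two bonds at C5 side by side. The blind forecast that C5-C8 would be further along than H3-C5 at the transition state holds: at the transition state, C5-C8 is further along than H3-C5; by the shares of their change, 63% for C5-C8 and 30% for H3-C5. The remaining two bonds can be read by the same shares: N7-C8 stands at 75% of its change in bond order, and O3-H3 stands at 34% of its change in bond order. For the proton, at the transition state, O3-H3 and H3-C5 are about equally far along. Over the whole ring, on average the four forming and breaking bonds stand at 51% of their change in bond order at the transition state, and the saddle point is central.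

How high does this saddle point lie? The calculation finds a 63.1 kcal/mol barrier above the separate reactants. On that energy, the blind forecast of 85.0 kcal/mol for the barrier was 21.9 kcal/mol too high. The comparison of the two sides comes out as a 10.9 kcal/mol reaction energy. For the way back, the products face a reverse barrier of 52.2 kcal/mol above the separate products.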